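In `C/[C:9](C1CCCC1)=[S+:8]\[O-:3]`, C9 carries a methyl group and a cyclopentyl group and is joined by a double bond to S8. S8 carries O3, and the formal charges are drawn as positive on S8 and negative on O3. The double bond has a defined geometry as drawn: across C9-S8, the methyl group stands cis to O3 and the cyclopentyl group stands trans to it. Neither C9, S8 nor O3 bears a hydrogen. The partner, `FC(F)(F)[C:7]#[CH:5]`, is a small molecule built around the carbon-carbon triple bond C7-C5. C7 bears a trifluoromethyl group, and C5 bears one hydrogen.

In this step, two bonds form. C9-C7 forms between the carbon holding the methyl and cyclopentyl groups and the carbon holding the trifluoromethyl group. O3-C5 forms between the oxygen and the hydrogen-bearing carbon. C9-S8 drops to a single bond, and C7-C5 drops to a double bond.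

The product, `C[C@:9]1(C2CCCC2)[S:8][O:3][CH:5]=[C:7]1C(F)(F)F`, contains a new five-membered ring. Its atoms run in the order C9, S8, O3, C5, C7 and back to C9. The formal charges of the reactant are absent from the drawn product. C9 is now a ring carbon with four different neighbours: the methyl group, the cyclopentyl group, S8 and C7. It is drawn with one defined configuration. The trifluoromethyl group remains on C7, which is joined by the ring double bond to C5. The hydrogen remains on C5, which is bonded to O3. Each substituent of the two reactants thus ends up on the ring atom that carried it from the start.

33 reactions that we have computed ourselves make up a card of this reaction's class: each, as drawn, a 1,3-dipolar cycloaddition of a sulfine (a thiocarbonyl oxide) to an alkyne, each with a path that joins its two ends; all of them are computed here along the path that bonds the substituted carbon of the alkyne to the carbon end of the dipole, and vary in the group trans to the oxygen on the thiocarbonyl S-oxide's methyl-bearing carbon and in the group on the triple bond. The level is ωB97M-V/def2-TZVP//B3LYP-D3(BJ)/def2-SVP in the gas phase, the energies are electronic, and a barrier counts from the separated molecules. On the card the middle eight tenths of the barriers run from 17.0 kcal/mol to 23.7 kcal/mol, around a median of 19.5 kcal/mol. With each member left out in turn, the median of the others misses its barrier by 1.9 kcal/mol on the mean and comes within two kcal/mol for 64% of them. Left out in its turn, this reaction is given 19.5 kcal/mol. Computed for this reaction itself, the barrier is 17.2 kcal/mol. Among the card's barriers this one lies inside the span that holds eight of ten. The estimate is 2.3 kcal/mol too high; this miss is about as large as the card's mean error, 1.9 kcal/mol. At the saddle point, for C9-C7 the card's middle eight tenths run from 2.32 Å to 2.54 Å, the card's estimate is 2.42 Å, the calculated length 2.41 Å; for O3-C5 the card's middle eight tenths run from 1.90 Å to 2.04 Å, the card's estimate is 1.97 Å, the calculated length 2.00 Å. By how far its bonds have changed, this is an early transition state.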